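Question: what can be said about the barrier of `N[C:3]1=[CH:2]C[C:7](=O)[NH:9]N1>>N[C:3]1([CH:2]2C[C:7]2=O)N[NH:9]1` before anything is computed for this molecule, and how close does that come?

The answer starts from the drawings. The reactant `N[C:3]1=[CH:2]C[C:7](=O)[NH:9]N1` is a ring of six atoms. In it C3 carries an amino group and is drawn with a double bond to C2, a methylene group links C2 to C7, and C7 bears the oxo group and is bonded to N9. N9 is bonded to the second ring nitrogen, which leads back to C3. The product `N[C:3]1([CH:2]2C[C:7]2=O)N[NH:9]1` holds two rings of three atoms joined through the bond between C3 and C2. One of them contains C2, the methylene carbon and C7. The other contains C3, N9 and the second nitrogen. To get from one drawing to the other, C7-C2 forms, N9-C3 forms and N9-C7 breaks, while C3-C2 drops to a single bond. The reacting atoms C2, C3, N9 and C7 make up a ring of four atoms at the transition state.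

Which reactions can serve as a reference for such a change?

What makes these reactions one class: C7-C2 and N9-C3 form, N9-C7 breaks, and C3-C2 changes its bond order; one reactant molecule; the RGD1 data set, computed anew at B3LYP-D3(BJ)/def2-SVP. Nothing else is shared by rule. The numbers of the class are counted over the 32 reactions of this class from the RGD1 data set that we have computed anew, each with a path of our own that joins its two ends.

An energy scale is needed now: unless something else is named, an energy here is an electronic energy at ωB97M-V/def2-TZVP on geometries from B3LYP-D3(BJ)/def2-SVP in the gas phase, and a barrier is counted from the minimum at the reactant end of the path. On that scale the anchor is a median barrier of the class of 79.4 kcal/mol in electronic energy above the minimum at the reactant end of the path. Beside it stands a median reaction energy of the class of 41.6 kcal/mol in electronic energy.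

How is this turned into a number for the molecule at hand? As for the result, the class card's estimate of 79.3 kcal/mol for the barrier in electronic energy above the minimum at the reactant end of the path at ωB97M-V/def2-TZVP//B3LYP-D3(BJ)/def2-SVP in the gas phase, made without this reaction, came out 10.8 kcal/mol too low. How far does the card stray when it is tested on its own reactions? That test yields a mean absolute error of 11.9 kcal/mol for the card's own estimate of the barrier in electronic energy (the median of the other members), each member left out in turn.

Now the molecule itself. Its own path shows a barrier of 90.1 kcal/mol in electronic energy above the minimum at the reactant end of the path at ωB97M-V/def2-TZVP//B3LYP-D3(BJ)/def2-SVP in the gas phase. From one end of the path to the other the calculation finds a reaction energy of 58.1 kcal/mol in electronic energy between the minima at the two ends of the path at ωB97M-V/def2-TZVP//B3LYP-D3(BJ)/def2-SVP in the gas phase.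

Where along the path does the saddle point lie, and how far has each bond come there? For what follows, the bond orders are of Wiberg's kind, in the IAO basis, at B3LYP-D3(BJ)/def2-SVP. By that measure, the transition state is late. Of the two new bonds, at the transition state, C7-C2 is further along than N9-C3. Of the two bonds at N9, N9-C7 is further along than N9-C3 at the transition state.

The lengths remain. The saddle points of the reference set have a median C7-C2 length of 1.62 Å at the transition states of the class and a 90th-percentile C7-C2 length of 2.05 Å. For the other new bond they have a median N9-C3 length of 1.89 Å and a 10th-percentile N9-C3 length of 1.66 Å. The optimised saddle point of this reaction has 1.57 Å for C7-C2 and 1.94 Å for N9-C3 and 2.15 Å for N9-C7 at the transition state. Held against these lengths, the class card's estimate of 1.62 Å for C7-C2 at the transition state, made without this reaction, came out 0.05 Å too long. For the nitrogen-carbon bond that closes, the class card's estimate of 1.89 Å for N9-C3 at the transition state, made without this reaction, came out 0.05 Å too short. For the bond that opens, the class card's estimate of 1.61 Å for N9-C7 at the transition state, made without this reaction, came out 0.54 Å too short.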